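`c1(C(O)=O)cc[cH:7][c:10](-[c:9]2[cH:12]cc[cH:3][c:2]2-[c:11]2[c:8](cc(c[cH:1]2)Cl)[O:5]Cc2ccccc2)c1`

I begin with the groups that sit around the moving bond. A central benzene ring holds the action. On neighbouring carbons, C2 and C9, it carries an aryl ring each. The ring on C9 begins at C10 and holds a carboxylic acid meta to that carbon. The ring on C2 begins at C11, with a chlorine para to C11 and a benzyl ether at C8-O5. Here is the molecule: `c1(C(O)=O)cc[cH:7][c:10](-[c:9]2[cH:12]cc[cH:3][c:2]2-[c:11]2[c:8](cc(c[cH:1]2)Cl)[O:5]Cc2ccccc2)c1`. Of the four atoms beside the axis, C3 bears a hydrogen, C9 bears an aryl ring, C1 bears a hydrogen and C8 bears an ether oxygen. I note these neighbours before I think about any motion.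

No bond forms or breaks here, and the start and the end share a single drawing. My task concerns shape alone. What happens here is a turn around the bond linking two aromatic rings, through the plane. I fix my eye on C2-C11 and let the ring with the chlorine turn against the central ring. Behind the geometries and energies stands OrbMol v2, a neural network potential. Before I read any values, I follow the atoms by hand. Going through the plane brings C9 past C1 and C3 past C8. The group joined through C10-C9 turns as well. The benzyl arm also travels with its ring, and I keep it in my picture.

The drawing leaves several things open. How far do the rings turn at each stage? Does the axis stretch on the way up? Does the angle at C2 open? Which contacts are tightest on each edge? How tall is the barrier, and where does the final form lie?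

I take the shape in order. The twist of one ring against the other reads 1° at the top of the barrier, against about 60° in the starting form and about 65° in the final form. The dihedral angle C9-C2-C11-C8 measures -178° at the top of the barrier. In the starting form C2-C11 is 1.49 Å, at the top of the barrier 1.51 Å, in the final form 1.49 Å. In the starting form the angle C9-C2-C11 is 122°, at the top of the barrier 124°, in the final form 121°. Now I look at the edges. At the top of the barrier, where C9 meets C1, C10···H1 is down to 2.10 Å. On the edge where C3 faces C8, the closest contact at the top of the barrier is H3···O5 at 1.94 Å. That settles the geometry, and I pause over where the values come from. The potential was fitted to ωB97M-V with def2-TZVPD. I turn to the energies now. Gas-phase electronic energy is meant, counted from the starting minimum. I read a 15.6 kcal/mol barrier for this passage. The barrier is that of a single initial conformer. The second minimum sits 1.5 kcal/mol above the first. I also write down a return barrier of 14.1 kcal/mol. One limit remains on my notes. A second flat form, C9 beside C8, was left out.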